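Which bonds change in the step `C=[CH:5]CC(N)[C:4](N)=[O:6]>>C=[C:5]1CC(N)[C:4]1(N)[OH:6]`, and what margin belongs on the barrier of a further step of its class? The ring of atoms in which the bonds change is the ring of four at the saddle point: C4, C5, O6 and H5. In this step, as in every member of its class, a carbon-carbon bond forms, a hydrogen-oxygen bond forms, a carbon-hydrogen bond breaks and a carbon-oxygen double bond becomes a single bond; the members are steps that start from one molecule, all from two public data sets and recomputed here. Of a structure only the changing bonds, and which of them have an atom in common, decide on membership; 10 non-hydrogen atoms is the largest member's size. The reactant is an open chain of five carbon atoms with a primary amide at one end and a terminal alkene at the other. C4 is the amide carbon: it bears an amino group and is double-bonded to O6. Next to C4 stands a carbon with an amino group and one hydrogen, then a methylene group, then C5. C5 is the inner alkene carbon: it is double-bonded to a terminal methylene group and bears H5, its only hydrogen. C5-H5 breaks, and H5 ends on O6, where O6-H5 forms. C4-C5 forms between the alkene carbon and the amide carbon, which stand three bonds apart along the chain. C4-O6 drops to a single bond. The product holds a new ring of four carbon atoms, closed by C4-C5. C4 now bears an amino group and a hydroxyl group, whose oxygen is O6 and whose hydrogen is H5. C5 now bears no hydrogen, and its methylene group stands outside the ring on a double bond. The two barriers told here count from the minimum at the reactant end of the path; in this class one molecule passes through the saddle point; all at B3LYP-D3(BJ)/def2-SVP, geometries and harmonic frequencies too, as an ideal gas at 298.15 K and 1 atm. From electronic to Gibbs free energy a barrier adds three changes: zero-point energy, thermal enthalpy, and entropy times minus the temperature. This step has an electronic barrier of 81.2 kcal/mol; in free energy it stands at 79.3 kcal/mol: a correction of -1.9 kcal/mol. 96 steps counted for the class: a median correction of -2.3 kcal/mol, four in five between -3.3 kcal/mol and -1.1 kcal/mol; this step's correction lies inside that range. An estimate for a further step of the class: its electronic barrier with 2.3 kcal/mol taken off, give or take 1.2 kcal/mol; at least four counted steps in five bear that out. Here: 78.9 kcal/mol with the median correction, 79.3 kcal/mol by the calculation: 0.4 kcal/mol apart, inside the margin.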